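Bonds to make and break in `O=[C:1]([CH:9]=[N+:8]=[N-:2])[CH2:7]F>>[N:2]#[N:8].O=[C:1]=[CH:9][CH2:7]F`: C7-C9 forms, C7-C1 breaks, C9-N8 breaks. As drawn, from left to right, this step is a Wolff rearrangement. The reactant is a diazo ketone. C1 is its carbonyl carbon, bonded to the oxygen, to C7 and to C9. C7 is a methylene carbon carrying the fluorine. C9 carries one hydrogen and the diazo group, drawn with a positive charge on N8 and a negative charge on the terminal N2. C1-C9 rises to a double bond. N8-N2, double in the reactant, is the triple bond of dinitrogen, one of the two products. The other product is a neutral ketene: in it C1 is bonded to the oxygen and to C9, and C9 holds the hydrogen and the fluoromethyl group. The geometries are those optimised in the gas phase, and a solvent model enters by single-point energies on them; all barriers rest on electronic energies from B3LYP-D3(BJ)/def2-SVP; each barrier stands above the reactant at its lowest located minimum. For this step a barrier of 45.9 kcal/mol in a conductor-like polarizable continuum model of acetonitrile stands beside one of 46.6 kcal/mol in the SMD (solvation model based on density) continuum model of acetonitrile; that makes a shift of +0.7 kcal/mol. Taking the 110 counted steps of the class together, a median shift of +0.6 kcal/mol is found, and a span of +0.3 kcal/mol to +0.8 kcal/mol for eight of ten; this step belongs to those counted and lies within that span. For a further step that belongs to this class, the barrier in the SMD model of acetonitrile is estimated as the one in the conductor-like model of acetonitrile plus 0.6 kcal/mol; the margin that goes with the estimate is 0.3 kcal/mol (so far does the span reach from its median); the margin tells how well the one model's barrier can stand in for the other's, nothing on either model's accuracy. Worked through for this step, 45.9 kcal/mol plus 0.6 kcal/mol equals 46.5 kcal/mol; in the SMD model of acetonitrile the calculation finds 46.6 kcal/mol; the two lie 0.1 kcal/mol apart, inside the margin; the barrier in the conductor-like model of acetonitrile, left as it is, lies 0.7 kcal/mol from the value computed in the SMD model of acetonitrile. On the same geometries the more reliable ωB97M-V/def2-TZVP puts this step's gas-phase barrier 10.2 kcal/mol lower than B3LYP-D3(BJ)/def2-SVP does.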